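Exam task: follow the step `COC(=O)[c:5]1c(=O)o[cH:6][cH:8][cH:1]1.C/[CH:4]=[CH:9]/[N+](=O)[O-]>>COC(=O)[C@@:5]12C(=O)O[C@@H:6]([CH:8]=[CH:1]1)[C@H:4](C)[C@H:9]2[N+](=O)[O-]` along its path, from the reactant end to the product end, and state which bonds change, where the transition state lies and what the energies are.

Two bonds have to be made, C5-C9 and C6-C4, and no pair of atoms drawn as bonded in the reactants comes apart. Among the bonds that stay, C5-C1 drops to a single bond. C8-C6 drops to a single bond. C9-C4 drops to a single bond. C1-C8 rises to a double bond.

The step drawn here, read from left to right, is a Diels-Alder reaction of a 2-pyrone with an alkene.

The structures show what is joined to what. The pyrone is a six-membered ring that holds one ring oxygen with a carbonyl group beside it. The methyl ester group stands on C5, next to that ring carbonyl, and C6 is bonded to the ring oxygen. C1 and C8 lie between C5 and C6, so the four carbons C5, C1, C8 and C6 form an unbroken stretch with C5 and C6 at its ends. In the alkene, C4 bears the methyl group and C9 bears the nitro group, with its formally positive nitrogen and formally negative oxygen. As drawn, the carbon with the ester group becomes bonded to the carbon with the nitro group, and the carbon on the ring oxygen becomes bonded to the carbon with the methyl group. In the product the carbonyl group and the ring oxygen still link C5 and C6, now as a bridge, and C1-C8 is the one carbon-carbon double bond left.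

Energies are given in electronic energy at B3LYP-D3(BJ)/def2-SVP in the gas phase, unless something else is named, and a barrier is counted from the complex of the two partners. Bond orders are Wiberg bond orders in the IAO basis.

The atom pairs to look at along the path are C5 with C9 and C6 with C4. At 27% of the stretch of the path in which the bonds change the electronic energy at B3LYP-D3(BJ)/def2-SVP in the gas phase is 19.3 kcal/mol above the complex of the two partners, with C5-C9 at 2.48 Å (bond order 0.14), C6-C4 at 2.29 Å (0.21).

Where does the transition state lie? The transition state lies at 45% of the stretch of the path in which the bonds change. What do C5-C9 and C6-C4 look like at that point? At 45% of the stretch of the path in which the bonds change the electronic energy at B3LYP-D3(BJ)/def2-SVP in the gas phase is 23.7 kcal/mol above the complex of the two partners, with C5-C9 at 2.32 Å (bond order 0.31), C6-C4 at 2.04 Å (0.47). How far have the bond changes come there? Judged by how far the bond changes have come at the transition state, 41% on average (under 40% early, over 60% late), the transition state is central; the per cent of the stretch says where it lies on the way, which is another measure. The path has a single stage.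

How high is the barrier? The calculation puts it at a barrier of 23.7 kcal/mol in electronic energy above the complex of the two partners at B3LYP-D3(BJ)/def2-SVP in the gas phase. Beside it stands a barrier of 26.5 kcal/mol in electronic energy above the complex of the two partners at ωB97M-V/def2-TZVP//B3LYP-D3(BJ)/def2-SVP in the gas phase.

Turn then to C5-C9 and C6-C4 on the product side of the transition state. At 99% of the stretch of the path in which the bonds change the electronic energy at B3LYP-D3(BJ)/def2-SVP in the gas phase is 5.8 kcal/mol below the complex of the two partners, with C5-C9 at 1.69 Å (bond order 0.87), C6-C4 at 1.56 Å (0.95). At 99% of that stretch the path is not yet at its end: the energy there lies 8.5 kcal/mol above the minimum at the product end of the path. Computed for the whole step is a reaction energy of -14.3 kcal/mol in electronic energy between the minima at the two ends of the path at B3LYP-D3(BJ)/def2-SVP in the gas phase. This step's reaction energy is better taken from ωB97M-V/def2-TZVP, which on the same geometries gives -22.7 kcal/mol.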